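In `Fc1cc(F)cc([C:1]#[N+:5][CH-:9][C:3]2=[C:6]([CH3:4])CCC2)c1>>Fc1cc(F)cc(/[CH:1]=[N:5]/[CH:9]=[C:3]2/CCC[C:6]2=[CH2:4])c1` one bond has to be made, H4-C1, and one has to be broken, H4-C4. The step drawn here, read from left to right, is a [1,6] shift of hydrogen from a methyl group, cis to the dipole on the far carbon of the vinyl group, to the nitrile carbon of a C-vinyl nitrile ylide, giving a 2-azatriene.

What is the reactant? It is `[CH3:4][C:6]1=[C:3]([CH-:9][N+:5]#[C:1]c2cc(F)cc(F)c2)CCC1`. C1 carries a phenyl ring with two fluorine atoms, both meta to C1, and is triple-bonded to N5, which bears the formal positive charge. The other neighbour of N5 is C9, a carbon with one hydrogen and the formal negative charge. C9 is joined to C3, a member of a five-membered ring of carbon atoms. C3 is double-bonded to its ring neighbour C6, and C6 carries the methyl group C4, with H4 among its three hydrogens.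

What links the two ends of the shift? The chain between them runs C4, C6, C3, C9, N5, C1.

What does the product look like? It is `[CH2:4]=[C:6]1CCC/[C:3]1=[CH:9]/[N:5]=[CH:1]/c1cc(F)cc(F)c1`. C1 now holds the aryl ring, the former H4 and a double bond to N5, and the formal charges are gone.

Where do the carbon-carbon double bonds stand in it? C4-C6 rises to a double bond, and C4, left with two hydrogens, is a methylene end on the ring. C3-C9 also rises to a double bond. C6-C3 drops to a single bond.

The zero of every barrier is the reactant at its lowest located minimum; nothing was optimised in a solvent model: the gas-phase geometries are kept, and the energy in such a model is computed on them as they are; the barriers told here are electronic energies, all at B3LYP-D3(BJ)/def2-SVP. The barrier of this step is 14.1 kcal/mol in the gas phase, 15.2 kcal/mol in a conductor-like polarizable continuum model of acetonitrile: a change of +1.1 kcal/mol. With 166 steps of this class counted, this change of medium moves the barrier by +1.2 kcal/mol in the median; +0.8 kcal/mol to +1.5 kcal/mol covers eight of ten steps; this step, itself counted, lies within that span. Where a further step of this class comes in, to get the barrier in the conductor-like model of acetonitrile, add 1.2 kcal/mol to the one in the gas phase, plus or minus 0.4 kcal/mol (so far does the span reach from its median); the margin is as wide as the shift scatters in the class and says nothing of a model's accuracy. On the present step 14.1 kcal/mol plus 1.2 kcal/mol comes out at 15.3 kcal/mol; the calculation in the conductor-like model of acetonitrile gives 15.2 kcal/mol; the gap, 0.1 kcal/mol, lies inside the margin; with nothing added the gap would be 1.1 kcal/mol.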